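`CC(=O)[CH:7]=[N+:6]=[N-:9].c1coc([C:2]#[CH:8])n1>>CC(=O)[C@@H:7]1[N:6]=[N:9][C:2](c2ncco2)=[CH:8]1`

In the left-hand molecule, C7 carries an acetyl group and one hydrogen. A double bond joins C7 to N6, the middle nitrogen of the diazo unit, which has the positive formal charge; N9, the end nitrogen, has the negative one. This molecule is a diazo ketone. The other molecule is an alkyne with its triple bond between C8 and C2. C8 carries one hydrogen. C2 carries an oxazole, a five-membered ring, through the ring carbon that stands between the ring oxygen and the ring nitrogen.

The two ends of the C7, N6, N9 chain add across the triple bond: C7-C8 forms at one alkyne carbon and N9-C2 forms at the other. In the same step, C7-N6 drops to a single bond and C8-C2 drops to a double bond. The product has a new five-membered ring of C7, N6, N9, C2 and C8. C7 is now a saturated ring carbon, C2 and C8 are the alkene carbons of the ring, and N6 and N9 are neutral.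

The numbers of 48 reactions of our own computing, each, as drawn, a 1,3-dipolar cycloaddition of a diazo compound to an alkyne, stand together on a card (a summary in numbers, counted over reactions of one class) of this reaction's class; they all pair a diazo compound with a terminal alkyne; of each the card counts the path that bonds the substituted carbon of the alkyne to the nitrogen end of the dipole. What changes across the card's reactions: the group on the diazo carbon and the group on the triple bond; apart from that they are drawn alike. Energies are electronic energies at ωB97M-V/def2-TZVP//B3LYP-D3(BJ)/def2-SVP in the gas phase; a barrier counts from the separated molecules. The card's barriers: median 15.1 kcal/mol; eight in ten from 11.1 kcal/mol to 18.4 kcal/mol. As an estimate for a member left out, the median of the others has a mean absolute error of 2.2 kcal/mol; for 44% of the members it lies within two kcal/mol. Estimated from the other members alone, this reaction's barrier is 15.1 kcal/mol. This reaction's barrier from the calculation itself is 16.4 kcal/mol. Against the card's middle eight tenths this barrier lies inside the span. The estimate missed by 1.3 kcal/mol, too low; that is smaller than the card's mean error of 2.2 kcal/mol. At the saddle point, the card has C7-C8 between 2.15 Å and 2.25 Å in eight of ten reactions and estimates 2.21 Å; calculated: 2.15 Å; the card has N9-C2 between 2.30 Å and 2.54 Å in eight of ten reactions and estimates 2.39 Å; calculated: 2.36 Å.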